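`CO[B:6](OC)[CH2:7]/[CH:4]=[CH:3]/Cl.FC[CH:1]=[O:9]`

Two bonds have to be made and one broken: C3-C1 forms, B6-O9 forms, and C7-B6 breaks. In `CO[B:6]([CH2:7]/[CH:4]=[CH:3]/Cl)OC`, C3 is the alkene carbon that bears chlorine and C7 is the methylene carbon on boron. In `[O:9]=[CH:1]CF`, C1 is the carbonyl carbon and O9 is its oxygen. In the same step, C4-C7 rises to a double bond, C3-C4 drops to a single bond and O9-C1 drops to a single bond. The alkene has moved along the chain, and boron sits on oxygen in `[CH2:7]=[CH:4][C@@H:3](Cl)[C@H:1](CF)[O:9][B:6](OC)OC`. At the transition state, the reacting atoms B6, C7, C4, C3, C1 and O9 form a ring of six atoms, a chair.

As drawn, from left to right, this step is an allylboration of an aldehyde.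

Anyone planning this step wants one figure for it. How high is the barrier? What happens to that figure as the kind of energy changes? And from which point on the path is it counted?

Unless something else is named, an energy here is an electronic energy at ωB97M-V/def2-TZVP on geometries from B3LYP-D3(BJ)/def2-SVP in the gas phase, and a barrier is counted from the separated molecules. For this step the calculation finds a 6.3 kcal/mol barrier in electronic energy above the separated molecules at ωB97M-V/def2-TZVP//B3LYP-D3(BJ)/def2-SVP in the gas phase.

Now for the other kinds of energy, taken one at a time. Zero-point energy is the vibrational energy that a molecule still holds in its lowest vibrational state. With that term included, the saddle point has an 8.4 kcal/mol barrier in electronic energy with zero-point energy above the separated molecules at ωB97M-V/def2-TZVP//B3LYP-D3(BJ)/def2-SVP in the gas phase. Enthalpy comes next, with a 7.2 kcal/mol barrier in enthalpy above the separated molecules at ωB97M-V/def2-TZVP//B3LYP-D3(BJ)/def2-SVP in the gas phase. In free energy, the step carries a 23.4 kcal/mol barrier in free energy (harmonic, 1 atm) above the separated molecules at ωB97M-V/def2-TZVP//B3LYP-D3(BJ)/def2-SVP in the gas phase. With the low modes treated after Grimme, the free energy count shows a 23.1 kcal/mol barrier in free energy (low modes after Grimme, 1 atm) above the separated molecules at ωB97M-V/def2-TZVP//B3LYP-D3(BJ)/def2-SVP in the gas phase. The standard state is the last term to change. Keeping the Grimme treatment, the molar standard state brings a 21.2 kcal/mol barrier in free energy (low modes after Grimme, 1 M) above the separated molecules at ωB97M-V/def2-TZVP//B3LYP-D3(BJ)/def2-SVP in the gas phase. With the harmonic treatment, that same standard state brings a 21.5 kcal/mol barrier in free energy (harmonic, 1 M) above the separated molecules at ωB97M-V/def2-TZVP//B3LYP-D3(BJ)/def2-SVP in the gas phase.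

All of these figures start from the two separated molecules. The two partners also form a complex, and that complex is a starting point of its own. Counted from there, the same saddle point has a 14.0 kcal/mol barrier in electronic energy above the complex of the two partners at ωB97M-V/def2-TZVP//B3LYP-D3(BJ)/def2-SVP in the gas phase. For free energy, the complex as zero yields a 17.1 kcal/mol barrier in free energy (low modes after Grimme, 1 M) above the complex of the two partners at ωB97M-V/def2-TZVP//B3LYP-D3(BJ)/def2-SVP in the gas phase.

How far apart do the two starting points lie? Counted from the complex of the two partners the barrier in electronic energy at B3LYP-D3(BJ)/def2-SVP in the gas phase is 10.5 kcal/mol higher than counted from the separated molecules. The depth of the complex is no sharp number here: in a double-zeta basis close partners borrow each other's basis functions, and that lowers both the complex and the transition state by a few kcal/mol against the separated molecules.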